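`N#CC[N:2]=[N+:1]=[N-:6].C[C:9](Oc1ccccc1)=[CH2:3]`

Student: In this azide and alkene, which bonds change, and in which order?

Tutor: Let us begin with the ring of atoms in which the bonds change. Five atoms make it up: N2, N1 and N6 of the azide, and C9 and C3 of the alkene. The step as drawn is `N#CC[N:2]=[N+:1]=[N-:6].C[C:9](Oc1ccccc1)=[CH2:3]>>C[C@@:9]1(Oc2ccccc2)[N:2](CC#N)[N:1]=[N:6][CH2:3]1`. The step drawn here, read from left to right, is a 1,3-dipolar cycloaddition of an azide to an alkene.

Take the partners one at a time. The azide `N#CC[N:2]=[N+:1]=[N-:6]` is a chain of three nitrogens: N2 carries the methylene group that holds the cyano group, N1 stands in the middle with a formal positive charge, and N6 sits at the outer end with a formal negative charge. The alkene `[CH2:3]=[C:9](C)Oc1ccccc1` has a methylene end, C3, and a substituted end, C9, which bears a methyl group and the phenoxy group.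

Now read across the arrow. N2-C9 is one new bond and N6-C3 is the other. C9-C3 drops to a single bond. N2-N1 drops to a single bond too. The product `C[C@:9]1(Oc2ccccc2)[CH2:3][N:6]=[N:1][N:2]1CC#N` holds all five atoms in one ring, with N2 still bearing its side chain and C9 its methyl and phenoxy groups. Some things stay open, and we take them in turn along the path.

Here the level is B3LYP-D3(BJ)/def2-SVP in the gas phase, energies are told in electronic energy and a barrier is measured from the complex of the two partners, save where something else is named. Bond orders are Wiberg bond orders in the IAO basis.

Let us walk from the reactant end. In the calculation, keep your eye on N6-C3 and N2-C9: 25% into the stretch of the path in which the bonds change, the electronic energy at B3LYP-D3(BJ)/def2-SVP in the gas phase stands at 15.5 kcal/mol above the complex of the two partners; N2-C9 is 2.45 Å long (bond order 0.13), N6-C3 is 2.18 Å long (0.28).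

Where does the transition state lie? The transition state lies at 37% of the stretch of the path in which the bonds change. How high is it? The saddle point carries a 16.8 kcal/mol barrier in electronic energy above the complex of the two partners at B3LYP-D3(BJ)/def2-SVP in the gas phase. Beside it stands a 22.3 kcal/mol barrier in electronic energy above the complex of the two partners at ωB97M-V/def2-TZVP//B3LYP-D3(BJ)/def2-SVP in the gas phase.

How far have the two new bonds come there? The two forming bonds have made 34% of their change in bond order at the transition state, on average: by that measure (under 40% early, over 60% late) it is early; where it lies on the way, in per cent of the stretch, is another measure. Which of N6-C3 and N2-C9 has come further at that point? N6-C3 is further along than N2-C9 at the transition state.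

Do the two bonds change together or one after the other? Along the path N6-C3 changes before N2-C9. For the timing, N6-C3 is half changed at 40% of the stretch of the path in which the bonds change, while N2-C9 is half changed at 66% of that stretch. The path has a single stage.

Look once more at N2-C9 and N6-C3: 98% into the stretch of the path in which the bonds change, the electronic energy at B3LYP-D3(BJ)/def2-SVP in the gas phase stands at 11.2 kcal/mol below the complex of the two partners; N2-C9 is 1.63 Å long (bond order 0.83), N6-C3 is 1.47 Å long (1.00). From the point at 98% of that stretch the energy has 12.9 kcal/mol yet to fall to the minimum at the product end of the path. Across the whole path, the calculation gives a reaction energy of -24.1 kcal/mol in electronic energy between the minima at the two ends of the path at B3LYP-D3(BJ)/def2-SVP in the gas phase.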